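`CC[C@H:7](C=O)[CH2:9][O:5][C:4](SC)=[S:1]`

Bonds to make and break: H7-S1, H7-C7 and C9-O5, in this drawing: `CC[C@H:7](C=O)[CH2:9][O:5][C:4](SC)=[S:1]>>CC[C:7](C=O)=[CH2:9].CS[C:4](=[O:5])[SH:1]`. As drawn, from left to right, this step is a Chugaev elimination.

The left side is one molecule, `CC[C@H:7](C=O)[CH2:9][O:5][C:4](=[S:1])SC`. C4 is a thiocarbonyl carbon, double-bonded to S1, single-bonded to O5, and carrying a methylthio group. O5 links C4 to the methylene carbon C9, and C9 is bonded to C7. C7 is the stereocentre of the drawing, with H7, an ethyl group and a formyl group on it. The right side is two molecules. One is the enal `[CH2:9]=[C:7](C=O)CC`, with the ethyl and formyl groups on C7 and C9 as a terminal methylene. The other is `CS[C:4](=[O:5])[SH:1]`, with the methylthio group on C4 and a thiol hydrogen on S1. H7 passes from C7 to S1: H7-C7 breaks and H7-S1 forms. C9-O5 breaks as well, and C7-C9 rises to a double bond. On the sulfur side, O5-C4 rises to a double bond and C4-S1 drops to a single bond. At the transition state, the reacting atoms form a ring of six.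

Each reaction energy is taken between the separate, relaxed molecules of the two sides; one set of geometries, optimised at B3LYP-D3(BJ)/def2-SVP, serves both levels; electronic energies in the gas phase are used throughout. From B3LYP/def2-SVP to B3LYP-D3(BJ)/def2-SVP this step's reaction energy goes from 2.2 kcal/mol to 8.5 kcal/mol; that is a shift of +6.3 kcal/mol. Over 224 counted steps of this class, the shift has its median at +7.8 kcal/mol; +5.5 kcal/mol to +10.0 kcal/mol holds eight of ten; this step is among those counted and lies inside that span. As to a further step of the class, the estimate of the reaction energy at B3LYP-D3(BJ)/def2-SVP is the value at B3LYP/def2-SVP plus 7.8 kcal/mol, give or take 2.3 kcal/mol, that span's farthest reach from its median; the margin is on the shift between the two levels alone, not on how accurate either level is. Applied to this step, the rule turns 2.2 kcal/mol into 10.0 kcal/mol (plus 7.8 kcal/mol); the calculation at B3LYP-D3(BJ)/def2-SVP has 8.5 kcal/mol, a gap of 1.5 kcal/mol, inside the margin; the rule aside, 6.3 kcal/mol separates the value at B3LYP/def2-SVP from the value at B3LYP-D3(BJ)/def2-SVP.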